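`N#CC[C@H:8]1[CH2:9][C:3](c2ccccc2)=[N:1]1`

Start with the groups. C3 carries the phenyl group and a double bond to N1, C8 carries a cyanomethyl group and one hydrogen, and C9 is a plain methylene group between them. The ring as drawn has four atoms. Now the step itself: `N#CC[C@H:8]1[CH2:9][C:3](c2ccccc2)=[N:1]1>>N#CC/[CH:8]=[N:1]/[C:3](c1ccccc1)=[CH2:9]`. As drawn, from left to right, this step is a four-electron ring opening of a 1-azetine. What has to change? C9-C8 breaks, C9-C3 rises to a double bond, N1-C8 rises to a double bond, and C3-N1 drops to a single bond. Notice what stays put: the phenyl group remains on C3 and the cyanomethyl group remains on C8, and the ring opens into a chain.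

So how high is the saddle point between these two structures? And what do you mean when you say "the barrier"? Which kind of energy, counted from where? One saddle point can carry several numbers, and you will meet them one at a time.

Let me fix the ground: barriers are counted from the reactant at its lowest located minimum; unless something else is named they are given in electronic energy, in the gas phase, at ωB97M-V/def2-TZVP//B3LYP-D3(BJ)/def2-SVP. Begin with the bare electronic energy, where the calculation gives a 37.2 kcal/mol barrier in electronic energy above the reactant at its lowest located minimum at ωB97M-V/def2-TZVP//B3LYP-D3(BJ)/def2-SVP in the gas phase.

What comes next? Zero-point energy is the vibrational energy that a molecule keeps even in its lowest state. With that term included, the saddle point carries a 35.1 kcal/mol barrier in electronic energy with zero-point energy above the reactant at its lowest located minimum at ωB97M-V/def2-TZVP//B3LYP-D3(BJ)/def2-SVP in the gas phase. Do you want that as a shift? Going from electronic energy to electronic energy with zero-point energy at B3LYP-D3(BJ)/def2-SVP in the gas phase lowers the barrier, counted from the reactant at its lowest located minimum, by 2.1 kcal/mol.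

Enthalpy is the next kind, and there you have a 35.1 kcal/mol barrier in enthalpy above the reactant at its lowest located minimum at ωB97M-V/def2-TZVP//B3LYP-D3(BJ)/def2-SVP in the gas phase. Which figure belongs to free energy? The harmonic treatment gives a 34.8 kcal/mol barrier in free energy (harmonic, 1 atm) above the reactant at its lowest located minimum at ωB97M-V/def2-TZVP//B3LYP-D3(BJ)/def2-SVP in the gas phase. And the low modes? Handled after Grimme, they give a 34.9 kcal/mol barrier in free energy (low modes after Grimme, 1 atm) above the reactant at its lowest located minimum at ωB97M-V/def2-TZVP//B3LYP-D3(BJ)/def2-SVP in the gas phase.

The standard state comes last. The harmonic treatment now gives a 34.8 kcal/mol barrier in free energy (harmonic, 1 M) above the reactant at its lowest located minimum at ωB97M-V/def2-TZVP//B3LYP-D3(BJ)/def2-SVP in the gas phase. With the low modes after Grimme you arrive at a 34.9 kcal/mol barrier in free energy (low modes after Grimme, 1 M) above the reactant at its lowest located minimum at ωB97M-V/def2-TZVP//B3LYP-D3(BJ)/def2-SVP in the gas phase.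

From where is all this counted? So far every count has started from the zero named at the outset. A second starting point is the minimum at the reactant end of the path, and back in electronic energy you read a 37.2 kcal/mol barrier in electronic energy above the minimum at the reactant end of the path at ωB97M-V/def2-TZVP//B3LYP-D3(BJ)/def2-SVP in the gas phase.

Where does the step lead? The chain on the right of the arrow has C8 doubly bonded to N1 and C3 doubly bonded to C9. The step has a reaction energy of 2.8 kcal/mol in electronic energy between the minima at the two ends of the path at ωB97M-V/def2-TZVP//B3LYP-D3(BJ)/def2-SVP in the gas phase. It also has a reaction energy of -1.1 kcal/mol in electronic energy between the minima at the two ends of the path at B3LYP-D3(BJ)/def2-SVP in the gas phase.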